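Here is the drawing a chemist sees with no computer at hand: `C[B:5](c1cccc(C#N)c1)[CH2:1][C:8]#[N:7]>>C[B:5](c1cccc(C#N)c1)[N:7]=[C:8]=[CH2:1]`. The forecaster thought of boron sliding from one end of a three-atom unit to the other in a single move.

The drawing itself gives the atoms. B5 carries a methyl group, a phenyl ring with a cyano group in the meta position, and the methylene carbon C1. C1 is joined to the nitrile carbon C8, and C8 is joined to N7. On the right of the arrow, B5 sits on N7, and C1 is a methylene end doubly bonded to C8. So B5-N7 forms and B5-C1 breaks. C1-C8 rises to a double bond, and C8-N7 drops from triple to double. The step drawn here, read from left to right, is a 1,3 shift of boron from carbon to nitrogen in alpha-boryl nitriles.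

The forecaster reasoned that the empty p orbital on boron would accept electrons from the bond being left and from the nitrile. That way the moving atom should never be left without bonding. The forecaster thought the nitrogen lone pair would start out pointing away from boron. It reasoned that the cyano group would have to bend toward boron. That bending and the partial loss of the triple bond should set the height of the barrier. The forecaster expected the cyano group on the ring to pull electrons from boron. That pull should strengthen the grip of boron on the nitrogen lone pair and should bring the barrier down somewhat.

For the saddle point the forecaster pictured a roughly symmetric geometry. The carbon-boron bond should be stretched well beyond its normal length, and the boron-nitrogen bond should already be fairly short. The forecaster reasoned that the product should lie close in energy to the reactant, so neither side should dominate and the transition state should be central.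

Now the calculation. For the energies, what follows is electronic energy at ωB97M-V/def2-TZVP on geometries from B3LYP-D3(BJ)/def2-SVP in the gas phase, with each barrier counted from the reactant at its lowest located minimum, wherever nothing else is named. The height of the step comes out as a barrier of 26.0 kcal/mol in electronic energy above the reactant at its lowest located minimum at ωB97M-V/def2-TZVP//B3LYP-D3(BJ)/def2-SVP in the gas phase. The blind forecast of 27.0 kcal/mol for the barrier in electronic energy above the reactant at its lowest located minimum at ωB97M-V/def2-TZVP//B3LYP-D3(BJ)/def2-SVP in the gas phase lies 1.0 kcal/mol over the calculated value and counts as a hit. For the step as a whole there is a reaction energy that comes to -1.0 kcal/mol in electronic energy between the reactant and the product, each at its lowest located minimum at ωB97M-V/def2-TZVP//B3LYP-D3(BJ)/def2-SVP in the gas phase.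

Next come the bonds at boron. The bond to carbon shows a B5-C1 distance of 1.61 Å at the reactant end of the path, and the optimised transition state has a B5-C1 distance of 2.06 Å at the transition state. The forecast of 1.92 Å for B5-C1 is 0.14 Å shorter than the calculated value and counts as a hit. The bond to nitrogen shows a B5-N7 distance of 1.70 Å. The forecast of 1.78 Å for B5-N7 is 0.08 Å longer than the calculated value and counts as a hit. The path closes with a B5-N7 distance of 1.40 Å at the product end of the path.

The motion across the saddle point comes from a single imaginary frequency of 274i cm-1. Of the stretching of the two forming and breaking bonds in the imaginary mode, B5-C1 makes up 79%.

How far has each bond come? Here by bond order is meant the Wiberg bond order in the IAO basis, by charge the IAO charge, at B3LYP-D3(BJ)/def2-SVP. Along the path the bonds change in one stage. On the atoms, the calculation has -0.42 e on C1 at the reactant end of the path and -0.36 e on C1 at the transition state. Nitrogen carries -0.25 e on N7 at the reactant end of the path and -0.25 e on N7 at the transition state. The bonds at boron show a B5-N7 bond order of 0.60 and a B5-C1 bond order of 0.44. Along the carbon-carbon-nitrogen chain the calculation has a C1-C8 bond order of 1.39 and a C8-N7 bond order of 2.20. B5-N7 stands at 47% of its change in bond order, and B5-C1 stands at 61% of its change in bond order. The two forming and breaking bonds have made 54% of their change in bond order on average. The blind forecast that the transition state would be central holds: this is a central transition state.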